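`[H]/N=[CH:4]/[N:8]=[C:7](N)N`

The reactant as drawn is an open chain of carbon and nitrogen atoms. C4 bears a single hydrogen, H4, carries a double bond to an imine nitrogen that has a hydrogen of its own, and is joined by a single bond to the bridging nitrogen N8. On the other side of N8 stands C7, doubly bonded to N8 and bearing two amino groups, with no hydrogen on it. The reaction under discussion is `[H]/N=[CH:4]/[N:8]=[C:7](N)N>>N=[C:4]=[N:8][CH:7](N)N`.

Read from left to right, H4 leaves C4 and arrives on C7, passing over N8. C7-H4 forms and C4-H4 breaks. C4-N8 rises to a double bond and C7-N8 drops to a single bond. As drawn, C4 then stands between two double bonds to nitrogen, while C7 carries four single bonds: to N8, to the former H4 and to the two amino nitrogens. The reacting atoms form a ring of four atoms at the transition state: C4, N8, C7 and H4.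

From the structures one would expect the difficulty to lie in the passage of H4 across that ring. The forecaster reasoned that the orbital phases across a three-atom span would oppose a smooth shift. The forecaster argued that the two amino groups would make C7 electron rich. It reasoned that a hydrogen arriving with partial hydride character should find C7 unattractive. The forecaster thought that the drawn product would give up conjugation, and that the transition state should lie past the midpoint. The forecaster inferred that C4 would have to release H4 before C7 could complete its bond to it. A single migration over one saddle with no intermediate should make a path of one stage. It guessed a value for the barrier on the same grounds.

Two conventions apply to the calculation from here on. In what follows, unless something else is named, an energy here is an electronic energy at B3LYP-D3(BJ)/def2-SVP in the gas phase, and a barrier is counted from the minimum at the reactant end of the path. Throughout, by bond order is meant the Wiberg bond order in the IAO basis, by charge the IAO charge.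

The path can now be followed through the two distances that tie H4 to its carbons, each with its bond order beside it. 3% into the stretch of the path in which the bonds change, the electronic energy at B3LYP-D3(BJ)/def2-SVP in the gas phase stands at 45.3 kcal/mol above the minimum at the reactant end of the path; C7-H4 is 1.88 Å long (bond order 0.03), C4-H4 is 1.18 Å long (0.83).

How far along that stretch does the saddle point come, and how high does it stand? The transition state comes at 51% of the stretch of the path in which the bonds change. The calculation places the saddle at a barrier of 67.1 kcal/mol in electronic energy above the minimum at the reactant end of the path at B3LYP-D3(BJ)/def2-SVP in the gas phase. Beside it stands a barrier of 69.2 kcal/mol in electronic energy above the minimum at the reactant end of the path at ωB97M-V/def2-TZVP//B3LYP-D3(BJ)/def2-SVP in the gas phase. The blind forecast of 62.0 kcal/mol for the barrier in electronic energy above the minimum at the reactant end of the path at B3LYP-D3(BJ)/def2-SVP in the gas phase came out 5.1 kcal/mol too low. Concerning the place of the saddle: the blind forecast that the transition state would be late does not hold: judged by how far the bond changes have come, the transition state is central. The forecast that the path would run in one stage holds: the path has a single stage.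

Do the two bonds to the migrating hydrogen change together or one after the other? C4-H4 is half changed at 41% of the stretch of the path in which the bonds change; C7-H4 is half changed at 56% of that stretch. The blind forecast that C4-H4 would change before C7-H4 along the path has the numbers leaning in its favour: they put C4-H4 ahead, though not by enough on every measure for a firm call.

The same two distances are worth reading once more, near the close of the stretch, with the same two bond orders beside them. 99% into the stretch of the path in which the bonds change, the electronic energy at B3LYP-D3(BJ)/def2-SVP in the gas phase stands at 47.4 kcal/mol above the minimum at the reactant end of the path; C7-H4 is 1.16 Å long (bond order 0.85), C4-H4 is 1.88 Å long (0.03). At 99% of that stretch the path is not yet at its end: the energy there lies 32.8 kcal/mol above the minimum at the product end of the path. The step carries a 14.6 kcal/mol reaction energy in electronic energy between the minima at the two ends of the path at B3LYP-D3(BJ)/def2-SVP in the gas phase.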